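`Clc1cccc([C:9](=[CH2:5])[N-:2][N+:1]#[C:4]c2ccccc2)c1>>Clc1cccc([C:9]2=[N:2][N:1]=[C:4](c3ccccc3)[CH2:5]2)c1`

`FC(F)[C:9](=[CH2:5])[N-:2][N+:1]#[C:4]c1ccccc1>>FC(F)[C:9]1=[N:2][N:1]=[C:4](c2ccccc2)[CH2:5]1`

The pair shown is made of two reactions of a single class: from left to right as drawn, a 1,5-electrocyclisation of an N-vinyl nitrile imine each time.

The 3-chlorophenyl member and the difluoromethyl member share one reacting chain. On the left-hand side of each, a methylene end C5 is double-bonded to C9, C9 is joined to N2, N2 to N1, and N1 is triply bonded to C4, which carries a phenyl ring. Formal charges on the left: plus on N1, minus on N2. The right-hand side of each is an uncharged five-membered ring with two neighbouring nitrogens. Walking round it: C9, N2, N1, C4, C5, and back to C9.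

Bond changes, told once for both members. New on the right: C4-C5, which closes the ring. C9-C5 drops to a single bond. N2-C9 rises to a double bond. C4-N1 is triple on the left and double on the right. Both formal charges are gone on the right.

The changed group stands on C9. In the 3-chlorophenyl member it is a benzene ring attached through one ring carbon, with the chlorine meta to the attachment. In the difluoromethyl member it is a single carbon bearing two fluorines and a hydrogen. C9 is an atom whose bonds change, and the group sits directly on it on both sides: on the left it hangs on the alkene carbon of the chain, on the right on the ring carbon double-bonded to N2. None of the group's own bonds changes.

Lower means more negative or less positive, and a lower member is named only where the two differ by more than 1.0 kcal/mol; in the solvent model no structure is relaxed again: reactants and products stand as optimised in the gas phase; one definition serves both members: right-hand side less left-hand side, taken between the reactant and the product, each at its lowest located minimum; only the medium changes; the reaction energies stay electronic and at B3LYP-D3(BJ)/def2-SVP.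

In the gas phase the reaction energy of the 3-chlorophenyl member is -42.0 kcal/mol and that of the difluoromethyl member -38.7 kcal/mol, so that the 3-chlorophenyl member lies 3.3 kcal/mol lower.

The 3-chlorophenyl member has a reaction energy of -45.4 kcal/mol in a conductor-like polarizable continuum model of acetonitrile, the difluoromethyl member one of -41.7 kcal/mol; the difference comes to 3.7 kcal/mol, and the lower value belongs to the 3-chlorophenyl member.

The difference, the difluoromethyl member's reaction energy less the 3-chlorophenyl member's, is itself a reaction energy: that of a formal exchange, the difluoromethyl member's reaction run forwards and the 3-chlorophenyl member's run backwards.

The shifts from the gas phase to the conductor-like model of acetonitrile are -3.4 kcal/mol (the 3-chlorophenyl member) and -3.0 kcal/mol (the difluoromethyl member); with its sign, the difference is +3.3 kcal/mol before and +3.7 kcal/mol after the change, 0.4 kcal/mol apart.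

For this class the count runs over 86 pairs, which draw on 59 reactions: a reaction energy shifts by 3.5 kcal/mol in the median, a difference by 0.5 kcal/mol (sizes only); eight in ten differences change by 1.0 kcal/mol at most; for the 54 pairs that can be ranked in the gas phase, the ranking in the conductor-like model of acetonitrile is the same in 44, reversed in none and too close to call in 10; that count includes this pair.

Looking ahead to the next pair of this class, estimate the difference in the conductor-like model of acetonitrile by the one in the gas phase; eight times out of ten the two lie within 1.0 kcal/mol; in 44 of the 54 ranked pairs the lower member stays the same; single reaction energies are shifted at least twice as much, 3.5 kcal/mol against 0.5 kcal/mol in the median; what is measured is the change of medium, not the error of the continuum model.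

Carried over unchanged, this pair's difference would be off by 0.4 kcal/mol, within the 1.0 kcal/mol allowed; in the gas phase as in the conductor-like model of acetonitrile, the lower reaction energy belongs to the 3-chlorophenyl member.

How often such an estimate holds was counted on some computed cases of the class; for further cases it may hold less often.

On the same geometries the more reliable ωB97M-V/def2-TZVP gives gas-phase reaction energies of -52.4 kcal/mol for the 3-chlorophenyl member and -50.5 kcal/mol for the difluoromethyl member.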